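`C1CC1[N+:1](=[CH2:4])[O-:7].CCC[C:9]#[C:6]C`

The bonds to make are C4-C6 and O7-C9, and we write them into the step as drawn: `C1CC1[N+:1](=[CH2:4])[O-:7].CCC[C:9]#[C:6]C>>CCC[C:9]1=[C:6](C)[CH2:4][N:1](C2CC2)[O:7]1`. Nothing on the board breaks outright. C4-N1 drops to a single bond, and C6-C9, a triple bond on the left, is a double bond in the ring on the right. C4 is the methylene carbon on N1, O7 carries the formal negative charge and N1 the formal positive one. C6 carries the methyl group and C9 the propyl chain, while the cyclopropyl ring on N1 stays as it is. On the right, C4, C6, C9, O7 and N1 make up a ring of five atoms.

As drawn, from left to right, this step is a 1,3-dipolar cycloaddition of a nitrone to an alkyne.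

We want the height of this saddle point. Which height, though? Which kind of energy do we quote, and where do we put the zero?

Energies are given in electronic energy at ωB97M-V/def2-TZVP//B3LYP-D3(BJ)/def2-SVP in the gas phase and a barrier is counted from the separated molecules, unless something else is named. In those terms the calculation gives a barrier of 15.8 kcal/mol in electronic energy above the separated molecules at ωB97M-V/def2-TZVP//B3LYP-D3(BJ)/def2-SVP in the gas phase. That is our bare figure, and now we walk through the kinds of energy one at a time.

What happens once the zero-point energy of the vibrations comes in? The saddle point then stands at a barrier of 16.9 kcal/mol in electronic energy with zero-point energy above the separated molecules at ωB97M-V/def2-TZVP//B3LYP-D3(BJ)/def2-SVP in the gas phase. And with enthalpy? The computed value is a barrier of 16.4 kcal/mol in enthalpy above the separated molecules at ωB97M-V/def2-TZVP//B3LYP-D3(BJ)/def2-SVP in the gas phase. Now free energy, with every vibration harmonic. Here we have a barrier of 30.1 kcal/mol in free energy (harmonic, 1 atm) above the separated molecules at ωB97M-V/def2-TZVP//B3LYP-D3(BJ)/def2-SVP in the gas phase.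

The treatment of low modes after Grimme places the entropy of each vibration between that of a harmonic oscillator and that of a free rotor, closer to the rotor the softer the vibration, while zero-point energy and enthalpy stay harmonic. With that treatment we arrive at a barrier of 30.5 kcal/mol in free energy (low modes after Grimme, 1 atm) above the separated molecules at ωB97M-V/def2-TZVP//B3LYP-D3(BJ)/def2-SVP in the gas phase.

The last change we make is the standard state. For the harmonic treatment we now write a barrier of 28.2 kcal/mol in free energy (harmonic, 1 M) above the separated molecules at ωB97M-V/def2-TZVP//B3LYP-D3(BJ)/def2-SVP in the gas phase. For the treatment after Grimme we write a barrier of 28.6 kcal/mol in free energy (low modes after Grimme, 1 M) above the separated molecules at ωB97M-V/def2-TZVP//B3LYP-D3(BJ)/def2-SVP in the gas phase.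

Up to now every count has begun at the separated molecules. Where else can we start? The two partners also form a complex, a minimum at the reactant end of the path, and a count can begin there. From that minimum we read a barrier of 21.3 kcal/mol in electronic energy above the complex of the two partners at ωB97M-V/def2-TZVP//B3LYP-D3(BJ)/def2-SVP in the gas phase. In free energy, the same saddle point carries a barrier of 22.9 kcal/mol in free energy (low modes after Grimme, 1 M) above the complex of the two partners at ωB97M-V/def2-TZVP//B3LYP-D3(BJ)/def2-SVP in the gas phase.

How far apart do the two zeros lie? Counted from the complex of the two partners the barrier in electronic energy at B3LYP-D3(BJ)/def2-SVP in the gas phase is 7.6 kcal/mol higher than counted from the separated molecules. One caution: in a basis of this size each partner borrows the other's basis functions once the two are close, which lowers the complex and the transition state by a few kcal/mol against the separated molecules (basis-set superposition).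

And where does the step lead? The step has a reaction energy that comes to -37.8 kcal/mol in electronic energy between the minima at the two ends of the path at B3LYP-D3(BJ)/def2-SVP in the gas phase. We find a reaction energy that comes to -40.9 kcal/mol in electronic energy between the minima at the two ends of the path at ωB97M-V/def2-TZVP//B3LYP-D3(BJ)/def2-SVP in the gas phase.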